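The forecaster had before it only the drawn structures, the list of bonds that change, and the level and medium of the calculation; it saw no geometry, no energy and no bond order. The reactants are `O[C:6]1([OH:5])CC[NH:1]1`, a four-membered ring in which C6 carries two hydroxyl groups and is bonded to the ring nitrogen N1, and `C[N:2]=[CH2:8]`, an imine whose nitrogen N2 bears a methyl group. The single product is `C[N:2]([CH3:8])[NH:1]CC[C:6](O)=[O:5]`. Read side by side, the drawings require that N2-N1 forms and C8-H5 forms, that O5-H5 breaks and N1-C6 breaks; C6-O5 rises to a double bond and C8-N2 drops to a single bond. The six reacting atoms make up a six-membered ring at the saddle point.

The forecaster reasoned that opening the small ring and making a carbonyl group at C6 should help the step. It also reasoned that joining two neutral nitrogen atoms would be costly. A hydrogen handed from oxygen to carbon within a ring of atoms was thought to be expensive as well, and the alignment of all six atoms was expected to be constrained by the small ring. The forecaster concluded that the barrier should lie above that of a simple proton transfer, and that ring opening and carbonyl formation would moderate it. For the geometry, the forecaster pictured a nitrogen-nitrogen bond only partly made and expected an oxygen-hydrogen bond stretched but not broken. The forecaster judged bond making and bond breaking to be balanced, so it expected a central transition state.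

The geometry comes next. The saddle point shows lengths of 1.28 Å for C8-H5 and 1.95 Å for N2-N1 and 1.33 Å for O5-H5 and 1.58 Å for N1-C6 at the transition state. For what follows on the bonds, by bond order is meant the Wiberg bond order in the IAO basis, by charge the IAO charge, at B3LYP-D3(BJ)/def2-SVP on the data set's geometries. On the two forming bonds: the bond order of C8-H5 at the transition state, 0.52, and that of N2-N1, 0.51, are about the same. On the two breaking bonds: the bond order of N1-C6 at the transition state, 0.78, is larger than that of O5-H5, 0.35. Expressed as shares of the change between reactant and product, O5-H5 stands at 60% of its change in bond order at the transition state, and N1-C6 stands at 20% of its change in bond order. The ring bond stands apart from the others: at the transition state, N2-N1 is further along than N1-C6. Over the whole set, on average the four forming and breaking bonds stand at 47% of their change in bond order at the transition state, and the calculation gives a synchronicity of 0.81 at the transition state. The two bonds that change only in order show a bond order of 1.22 for C6-O5 at the transition state and a bond order of 1.28 for C8-N2.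

With the geometry described, the question becomes how high the saddle point stands. Throughout, energies are given in electronic energy at B3LYP-D3/TZVP in the gas phase, unless something else is named, and a barrier is counted from the separate reactants, each as the data set optimised it on its own. The saddle point and the energies, at B3LYP-D3/TZVP, come from the RGD1 data set, which assigned the saddle point to this reaction with a trained classifier and reports no path followed from it at a DFT level; ours, on the data set's geometries, are the bond orders and charges, at B3LYP-D3(BJ)/def2-SVP. The calculation gives a 50.7 kcal/mol barrier in electronic energy at B3LYP-D3/TZVP in the gas phase (above the separate reactants, each as the data set optimised it on its own). For the balance between the two sides it gives a -26.0 kcal/mol reaction energy in electronic energy at B3LYP-D3/TZVP in the gas phase (between the molecules of the two sides, each as the data set optimised it on its own). The way back from the product meets a reverse barrier of 76.7 kcal/mol in electronic energy at B3LYP-D3/TZVP in the gas phase (above the product as the data set optimised it on its own).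

The verdicts can now be taken item by item. On the nitrogen-nitrogen distance: the blind forecast of 1.95 Å for N2-N1 at the transition state was exactly right, which counts as a hit. On the oxygen-hydrogen distance: the forecast of 1.25 Å for O5-H5 was 0.08 Å too short, which counts as a hit. On the position of the transition state: the blind forecast that the transition state would be central holds: this is a central transition state. On the barrier: the blind forecast of 40.0 kcal/mol for the barrier in electronic energy at B3LYP-D3/TZVP in the gas phase (above the separate reactants, each as the data set optimised it on its own) was 10.7 kcal/mol too low.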